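`O=[C:8]1[N:7]=[CH:5][C:6](=[O:4])N[CH2:1]1`

Notes to self on this rearrangement. Start with the ring in which the bonds change: at the saddle point the reacting atoms form a ring of six, namely C1, C6, O4, C5, N7 and C8. The starting material is `O=[C:8]1[N:7]=[CH:5][C:6](=[O:4])N[CH2:1]1`, itself a six-membered ring with two carbonyl groups, one at C8 and one at C6. The product is `O=[C:8]=[N:7][CH:5]1[O:4][C:6]12N[CH2:1]2`.

Reading the two drawings against each other gives the bookkeeping. C1-C8 breaks, which opens the original ring. C1-C6 forms, and with the nitrogen that already links C1 and C6 this closes a three-membered ring. C5-O4 forms, closing a second three-membered ring through C5, O4 and C6, so C6 becomes a spiro centre shared by both small rings. C6-O4 drops to a single bond, C5-N7 drops to a single bond, and C8-N7 rises to a double bond, which leaves an isocyanate group hanging on C5. The whole step as labelled: `O=[C:8]1[N:7]=[CH:5][C:6](=[O:4])N[CH2:1]1>>O=[C:8]=[N:7][CH:5]1[O:4][C:6]12N[CH2:1]2`.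

The saddle point and the minima on both sides were optimised at B3LYP-D3(BJ)/def2-SVP; every other level here is a single point on those geometries. The questions for these notes: how high is the barrier, and how much does it move when the level changes?

Convention before any energy: unless something else is named, an energy here is an electronic energy at B3LYP-D3(BJ)/def2-SVP in the gas phase, and a barrier is counted from the minimum at the reactant end of the path.

Shifts before absolute values. Dispersion term to begin with: at B3LYP-D3(BJ)/def2-SVP, in electronic energy, the D3(BJ) dispersion term moves the barrier, counted from the minimum at the reactant end of the path, by 0.2 kcal/mol, which counts as about the same. Next level: in electronic energy in the gas phase, the change from B3LYP-D3(BJ)/def2-SVP to M06-2X/def2-TZVP//B3LYP-D3(BJ)/def2-SVP moves the barrier, counted from the minimum at the reactant end of the path, by 0.3 kcal/mol, which counts as about the same. And the remaining one: in electronic energy in the gas phase, the change from B3LYP-D3(BJ)/def2-SVP to ωB97M-V/def2-TZVP//B3LYP-D3(BJ)/def2-SVP moves the barrier, counted from the minimum at the reactant end of the path, by 0.3 kcal/mol, which counts as about the same.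

Now the barriers themselves: on the geometries optimised at B3LYP-D3(BJ)/def2-SVP, the saddle point's and those of the minima on both sides, the barrier in electronic energy above the minimum at the reactant end of the path in the gas phase comes to 87.7 kcal/mol at B3LYP-D3(BJ)/def2-SVP, 87.5 kcal/mol at B3LYP/def2-SVP, 88.0 kcal/mol at M06-2X/def2-TZVP and 88.0 kcal/mol at ωB97M-V/def2-TZVP.

What about the energy difference between the two ends of the path? At the geometry's own level the calculation gives a reaction energy in electronic energy between the minima at the two ends of the path at B3LYP-D3(BJ)/def2-SVP in the gas phase that comes to 55.7 kcal/mol. Dropping the dispersion term, the calculation gives a reaction energy in electronic energy between the minima at the two ends of the path at B3LYP/def2-SVP//B3LYP-D3(BJ)/def2-SVP in the gas phase that comes to 53.6 kcal/mol. Then comes a reaction energy in electronic energy between the minima at the two ends of the path at M06-2X/def2-TZVP//B3LYP-D3(BJ)/def2-SVP in the gas phase that comes to 47.1 kcal/mol. The remaining single point gives a reaction energy in electronic energy between the minima at the two ends of the path at ωB97M-V/def2-TZVP//B3LYP-D3(BJ)/def2-SVP in the gas phase that comes to 52.0 kcal/mol.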